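`FC(F)[C@@:2]12O[C@@H:5]([CH:9]=[CH:8]1)[C:1](C(F)(F)F)=[C:7]2C(F)(F)F>>FC(F)[c:2]1o[cH:5][c:1](C(F)(F)F)[c:7]1C(F)(F)F.[CH:8]#[CH:9]`

`FC(F)(F)[C:1]1=[C:7](C(F)(F)F)[C@@:2]2(C3OCCO3)O[C@@H:5]1[CH:9]=[CH:8]2>>FC(F)(F)[c:1]1[c:7](C(F)(F)F)[c:2](C2OCCO2)o[cH:5]1.[CH:8]#[CH:9]`

The pair shown is made of two reactions of a single class: from left to right as drawn, a retro-Diels-Alder loss of an alkyne from a 7-oxanorbornadiene to a furan each time.

The difluoromethyl member and the 1,3-dioxolan-2-yl member share one skeleton and one set of reacting atoms: the same labels mark the same places in both drawings. On the left-hand side of each stands a single bicyclic molecule. Its two bridgeheads, C2 and C5, are linked by three bridges: the ring oxygen, the alkene C7-C1 with a trifluoromethyl group on each carbon, and the alkene C9-C8. On the right-hand side of each stand two molecules: a furan, whose ring runs through C2, C7, C1, C5 and the oxygen, and acetylene, made of C8 and C9 with their hydrogens.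

Two bonds are gone from the left-hand side: C2-C8 breaks and C5-C9 breaks. The right-hand side joins no pair of atoms that was not joined on the left; what it has new are extra bonds between neighbours. C2-C7 rises to a double bond, C1-C5 rises to a double bond, C7-C1 drops to a single bond, and C9-C8 rises to a triple bond.

The one group that is changed sits on C2: a difluoromethyl group in the difluoromethyl member, a 1,3-dioxolan-2-yl group in the 1,3-dioxolan-2-yl member. On the left-hand side C2 is a bridgehead and one end of C2-C8, so the group stands directly on an atom whose bonds change. On the right-hand side the group is still on C2, now a furan ring carbon next to the ring oxygen and one end of the double bond C2-C7.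

Both reaction energies are defined alike: the difference between the separate, relaxed molecules of the two sides, with the left-hand side subtracted; lower means further towards the negative; at 1.0 kcal/mol or less apart, two reaction energies are too close to call; what is compared throughout is the electronic reaction energy at B3LYP-D3(BJ)/def2-SVP; the structures of reactants and products were optimised once, in the gas phase, and both media use them.

Taken in the gas phase, the reaction energy is 18.1 kcal/mol in the difluoromethyl member's case and 16.2 kcal/mol in the 1,3-dioxolan-2-yl member's: the 1,3-dioxolan-2-yl member is lower in reaction energy by 1.9 kcal/mol.

In a conductor-like polarizable continuum model of toluene, 16.8 kcal/mol is computed as the reaction energy of the difluoromethyl member, 15.1 kcal/mol as that of the 1,3-dioxolan-2-yl member: the 1,3-dioxolan-2-yl member is lower in reaction energy by 1.7 kcal/mol.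

On paper, the 1,3-dioxolan-2-yl member's reaction forwards and the difluoromethyl member's backwards add up to an exchange, whose energy is the 1,3-dioxolan-2-yl member's reaction energy less the difluoromethyl member's.

The difluoromethyl member's reaction energy shifts by -1.3 kcal/mol between the gas phase and the conductor-like model of toluene; the 1,3-dioxolan-2-yl member's shifts by -1.1 kcal/mol; the difference was -1.9 kcal/mol and becomes -1.7 kcal/mol: a change of 0.2 kcal/mol.

In this class, where 202 pairs of 157 reactions are counted, the median shift of a reaction energy is 0.6 kcal/mol in size, the median change of a difference 0.2 kcal/mol; eight in ten differences change by 0.4 kcal/mol or less; of 108 pairs with a lower member in the gas phase, that member is still the lower in the conductor-like model of toluene in 101, the other one in none, and the call is too close in 7; this pair is part of that count.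

If the pair is a new one of this class, no correction is applied: the difference in the gas phase is taken over in the conductor-like model of toluene, and eight times out of ten that misses by 0.4 kcal/mol or less; of the 108 ranked pairs the ranking survives in 101; for a single reaction energy the median shift is 0.6 kcal/mol, two times the difference's 0.2 kcal/mol or more; agreement between the two settings is counted; the accuracy of the continuum model is a separate matter.

In this pair the difference changes by 0.2 kcal/mol, within the rule's 0.4 kcal/mol; the ranking is the same both times: the 1,3-dioxolan-2-yl member lies lower in the gas phase and in the conductor-like model of toluene.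

How often such an estimate holds was counted on some computed cases of the class; for further cases it may hold less often.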